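Groups at the reacting carbons first, as drawn: `O[C:8]([CH:9]=[C:4]=[O:1])=[CH2:3]>>O[C@@:8]12[C:4](=[O:1])[C@@H:9]1[CH2:3]2`. In this step two carbon-carbon bonds form and two carbon-carbon double bonds become single bonds; the steps of its class, steps that start from one molecule, taken from a public data set and computed anew, all share this pattern of bonds between the same elements. For the class it counts which bonds change and which of them share an atom, nothing else in the molecule; no member has more than 9 non-hydrogen atoms. The reactant `[CH2:3]=[C:8](O)[CH:9]=[C:4]=[O:1]` is one open chain of four carbons with an oxygen on each of two of them. C8 carries the hydroxyl group and is double-bonded to the methylene end, C3. Its other neighbour is C9, a carbon with one hydrogen. C9 is double-bonded to C4, and C4 is double-bonded to O1, which makes that end of the chain a ketene unit. C4 bears no hydrogen. All four carbons of the chain are reacting atoms, and the hydroxyl group is the one substituent on the chain that is neither hydrogen nor part of the ketene unit. C8-C4 forms, joining the hydroxyl-bearing carbon to the ketene carbon. C9-C3 forms, joining the carbon with one hydrogen to the methylene end. C8-C3 drops to a single bond, and C9-C4 drops to a single bond. The product `[O:1]=[C:4]1[C@@H:9]2[CH2:3][C@:8]12O` is new in having two three-membered rings, C8-C4-C9 and C8-C3-C9, which share the C8-C9 bond: C8 now bears the hydroxyl group and three ring carbons, C9 one hydrogen and three ring carbons, C4 the carbonyl oxygen O1 and two ring carbons, and C3 two hydrogens and two ring carbons. One level throughout, B3LYP-D3(BJ)/def2-SVP, gas phase, geometries and harmonic frequencies included; in this class one molecule passes through the saddle point; each barrier is taken from the minimum at the reactant end of the path. At absolute zero the vibrations still hold energy, the zero-point energy; its change up to the saddle point corrects the electronic barrier. A correction of -1.7 kcal/mol leads from this step's barrier of 64.4 kcal/mol in electronic energy to 62.7 kcal/mol with zero-point energy. Over 45 counted steps of the class: a median correction of -1.7 kcal/mol, -2.5 kcal/mol to -0.2 kcal/mol for four in five; this step's correction lies inside that range. Taking 1.7 kcal/mol off the electronic barrier of each of these steps gave the one with zero-point energy to within 1.5 kcal/mol in at least four cases in five: the margin to keep. Here: 64.4 kcal/mol less 1.7 kcal/mol leaves 62.7 kcal/mol, against 62.7 kcal/mol computed: 0.0 kcal/mol apart, inside the margin.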